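`COC(=O)[C@:5]12[C@@](C)(C=O)C[C@H:3]([CH:1]=[CH:2]1)[O:4][C:9]2=O`

Look at C5 first, class: you can see that it carries the ester group and is joined to the lactone carbonyl carbon C9, to the alkene carbon C2 and to a ring carbon bearing a methyl group and an aldehyde group. Now look at C3, the other bridgehead: it carries O4 and is joined to the alkene carbon C1 and to a ring methylene group. Here is the step you will follow: `COC(=O)[C@:5]12[C@@](C)(C=O)C[C@H:3]([CH:1]=[CH:2]1)[O:4][C:9]2=O>>COC(=O)[C:5]1=[CH:2][CH:1]=[CH:3]C[C@]1(C)C=O.O=[C:9]=[O:4]`.

As drawn, from left to right, this step is a retro-Diels-Alder loss of carbon dioxide from the bicyclic adduct of a 2-pyrone and an alkene.

As drawn, two bonds break, C5-C9 and C3-O4, and C9 leaves with O4 as carbon dioxide. C5-C2 rises to a double bond, C1-C3 rises to a double bond, O4-C9 rises to a double bond, and C2-C1 drops to a single bond.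

What should you expect from the structures alone? The forecaster reasoned that the electrons would cycle in a single event with no intermediate, so the path should run in one stage. The forecaster thought C3-O4 would lengthen first, helped by the allylic conjugation that would develop. It reasoned that C5-C9 would lag as a stiffer carbon-carbon bond on a quaternary centre. The forecaster argued that the release of carbon dioxide and the new conjugated diene would pull the transition state toward the middle. The forecaster guessed a figure for the barrier as well.

Fix the terms now: unless something else is named, an energy here is an electronic energy at B3LYP-D3(BJ)/def2-SVP in the gas phase, and a barrier is counted from the minimum at the reactant end of the path. For the bonds, bond orders are Wiberg bond orders in the IAO basis.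

Put your eye on C5-C9 and C3-O4: at 1% of the stretch of the path in which the bonds change the electronic energy at B3LYP-D3(BJ)/def2-SVP in the gas phase is 5.1 kcal/mol above the minimum at the reactant end of the path, with C5-C9 at 1.58 Å (bond order 0.87), C3-O4 at 1.59 Å (0.82).

Where does the transition state lie? The transition state lies at 50% of the stretch of the path in which the bonds change. The blind forecast that the transition state would be central holds: the two breaking bonds have made 54% of their change in bond order at the transition state, on average: by that measure (under 40% early, over 60% late) it is central; where it lies on the way, in per cent of the stretch, is another measure.

How high is that saddle point? The calculation gives a 35.4 kcal/mol barrier in electronic energy above the minimum at the reactant end of the path at ωB97M-V/def2-TZVP//B3LYP-D3(BJ)/def2-SVP in the gas phase. Beside it stands a 28.6 kcal/mol barrier in electronic energy above the minimum at the reactant end of the path at B3LYP-D3(BJ)/def2-SVP in the gas phase. The blind forecast of 29.0 kcal/mol for the barrier in electronic energy above the minimum at the reactant end of the path at B3LYP-D3(BJ)/def2-SVP in the gas phase came out 0.4 kcal/mol too high, which counts as a hit.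

Do C3-O4 and C5-C9 change one after the other? C3-O4 reaches half of its change at 40% of the stretch of the path in which the bonds change, and C5-C9 reaches half of its change at 54% of that stretch. At the transition state, C5-C9 is less advanced than C3-O4. As for the sequence, the blind forecast that C3-O4 would change before C5-C9 along the path has the numbers leaning in its favour: they put C3-O4 ahead, though not by enough on every measure for a firm call.

And what of the bonds over the whole path? The forecast that the path would run in one stage holds: along the path the bonds change in one stage.

Now return to C5-C9 and C3-O4: at 77% of the stretch of the path in which the bonds change the electronic energy at B3LYP-D3(BJ)/def2-SVP in the gas phase is 18.2 kcal/mol above the minimum at the reactant end of the path, with C5-C9 at 2.19 Å (bond order 0.18), C3-O4 at 2.24 Å (0.09).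

The point at 77% of that stretch is not the path's end: its energy stands 36.3 kcal/mol above the minimum at the product end of the path. The step as a whole has a reaction energy in electronic energy between the minima at the two ends of the path at B3LYP-D3(BJ)/def2-SVP in the gas phase that comes to -18.1 kcal/mol.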